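Start with what you can read off the drawing, `C/[N:4]=[N+:9](\C)[N-:5]c1ccccc1.Br[C:8]#[CH:7]>>C[N:4]1[N:9](C)[N:5](c2ccccc2)[CH:7]=[C:8]1Br`. One molecule on the left has a chain of three nitrogens, N4, N9 and N5, in that sequence. N4 carries a methyl group and is double-bonded to N9. N9, in the middle of the chain, carries the other methyl group and a formal positive charge. N5 carries the phenyl group and a formal negative charge, and a single bond joins it to N9. In the other molecule, C8 carries the bromine atom, C7 carries a hydrogen, and a triple bond links the two. You see that each end of the nitrogen chain has its own group, and each end of the triple bond has its own group too.

As drawn, from left to right, this step is a 1,3-dipolar cycloaddition of an azimine to an alkyne.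

Now compare the two sides of the drawing. Two bonds form: N4-C8 and N5-C7. C8, with its bromine, joins N4, with its methyl group. C7, with its hydrogen, joins N5, with its phenyl group. On the right, N4, N9, N5, C7 and C8 make up a five-membered ring, with N9 between N4 and N5. N4-N9 is double on the left and single on the right. C8-C7 is triple on the left and double on the right. The drawing on the right carries no formal charges.

You have the bonds to watch, so here is the convention for the numbers that go with them. The level is B3LYP-D3(BJ)/def2-SVP in the gas phase and the energies are given in electronic energy, unless something else is named; a barrier is counted from the complex of the two partners. Charges are IAO charges and bond orders are Wiberg bond orders in the IAO basis.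

Where on the path do you meet the transition state? The transition state comes at 42% of the stretch of the path in which the bonds change. Judged by how far the bond changes have come, the transition state is early. Keep your eye on the atoms N4 and C8, and on N5 and C7, at that point: 42% into the stretch of the path in which the bonds change, the electronic energy at B3LYP-D3(BJ)/def2-SVP in the gas phase stands at 15.6 kcal/mol above the complex of the two partners; N4-C8 is 2.23 Å long (bond order 0.28), N5-C7 is 2.13 Å long (0.33).

How high is the climb? The calculation gives a 15.6 kcal/mol barrier in electronic energy above the complex of the two partners at B3LYP-D3(BJ)/def2-SVP in the gas phase. Right beside it you can set a 17.6 kcal/mol barrier in electronic energy above the complex of the two partners at ωB97M-V/def2-TZVP//B3LYP-D3(BJ)/def2-SVP in the gas phase. The path has a single stage.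

Now look again at N4-C8 and N5-C7: 99% into the stretch of the path in which the bonds change, the electronic energy at B3LYP-D3(BJ)/def2-SVP in the gas phase stands at 33.4 kcal/mol below the complex of the two partners; N4-C8 is 1.54 Å long (bond order 0.98), N5-C7 is 1.51 Å long (1.01). The point at 99% of that stretch is not the path's end: its energy stands 22.9 kcal/mol above the minimum at the product end of the path. For the whole step the calculation finds a reaction energy in electronic energy between the minima at the two ends of the path at B3LYP-D3(BJ)/def2-SVP in the gas phase that comes to -56.3 kcal/mol.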